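`C[C:4](C)=[CH:5][CH2:6][O:9][S@:2](=O)C1CC1>>C[C:4](C)([CH:5]=[CH2:6])[S:2](=O)(C1CC1)=[O:9]`

`C[C:4](C)=[CH:5][CH2:6][O:9][S@@:2](=O)c1cccc([N+](=O)[O-])c1>>C[C:4](C)([CH:5]=[CH2:6])[S:2](=O)(c1cccc([N+](=O)[O-])c1)=[O:9]`

Read from left to right, both reactions drawn here are of one class: each is a [2,3] rearrangement of an allyl sulfinate to an allyl sulfone.

The one change between the two structures is the group on S2: the cyclopropyl member carries a cyclopropyl ring there, and the 3-nitrophenyl member carries a benzene ring with a nitro group at the meta position. The rest of the reactant is drawn alike in both. S2 bears its group, one oxygen joined by a double bond, and O9, which links it to a short carbon chain. O9 is joined to the methylene carbon C6, C6 is joined to C5, and C5 is joined by a double bond to C4, which carries two methyl groups.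

The same bonds change in both members. A new bond C4-S2 forms and C6-O9 breaks. C4-C5 drops to a single bond, C5-C6 rises to a double bond, and O9-S2 rises to a double bond.

The varied group sits directly on S2, a reacting atom that gains the new bond to C4, and its own bond to S2 is drawn intact on both sides. The nitro group of the 3-nitrophenyl member stands on the ring, outside the atoms that react.

Each product has S2 bearing its group and two oxygens joined by double bonds. The fourth bond from S2 goes to C4, which carries the two methyl groups and a vinyl group made of C5 and C6.

The geometries come from B3LYP-D3(BJ)/def2-SVP for both levels; every barrier below is an electronic energy in the gas phase; two barriers that lie 1.0 kcal/mol or less apart count as too close to call; the two barriers have the same kind of zero: the reactant at its lowest located minimum.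

The barriers at M06-2X/def2-TZVP are 35.4 kcal/mol for the cyclopropyl member and 37.3 kcal/mol for the 3-nitrophenyl member; the gap is 1.9 kcal/mol, and the lower barrier is the cyclopropyl member's.

At ωB97M-V/def2-TZVP, the cyclopropyl member has a barrier of 33.6 kcal/mol and the 3-nitrophenyl member one of 35.4 kcal/mol; the gap is 1.8 kcal/mol, and the lower barrier is the cyclopropyl member's.

Going from M06-2X/def2-TZVP to ωB97M-V/def2-TZVP, the barrier of the cyclopropyl member moves by -1.8 kcal/mol, that of the 3-nitrophenyl member by -1.9 kcal/mol: the gap (the 3-nitrophenyl member's barrier less the cyclopropyl member's) goes from +1.9 kcal/mol to +1.8 kcal/mol and so moves by 0.1 kcal/mol.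

Across 69 counted pairs of 54 reactions in this class, a single barrier moves by a median of 1.3 kcal/mol, the gap of a pair by a median of 0.2 kcal/mol, signs left aside; eight of ten gaps stay within 0.5 kcal/mol; of the 46 pairs whose gap is called at M06-2X/def2-TZVP, the order at ωB97M-V/def2-TZVP is the same in 40, the reverse in none and too close to call in 6; this pair is among those counted.

Turning to a further pair of the class, the gap at ωB97M-V/def2-TZVP is usually found within 0.5 kcal/mol of the gap at M06-2X/def2-TZVP; the barriers themselves move at least twice as far: 1.3 kcal/mol in the median against 0.2 kcal/mol; how true either level is lies outside these numbers.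

This pair's gap moves by 0.1 kcal/mol, within the allowance of 0.5 kcal/mol; the cyclopropyl member has the lower barrier at M06-2X/def2-TZVP and at ωB97M-V/def2-TZVP alike: the order holds.

How often such an estimate holds was counted on some computed cases of the class; for further cases it may hold less often.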